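`COC(=O)[N-:1][N+:7](C)=[CH2:3].N#CC[C:2]#[CH:5]>>COC(=O)[N:1]1[N:7](C)[CH2:3][CH:5]=[C:2]1CC#N`

`COC(=O)[N-:1][N+:7](C)=[CH2:3].Clc1ccc([C:2]#[CH:5])cc1>>COC(=O)[N:1]1[N:7](C)[CH2:3][CH:5]=[C:2]1c1ccc(Cl)cc1`

One class holds both reactions shown: taken from left to right as drawn, either one is a 1,3-dipolar cycloaddition of an azomethine imine to an alkyne.

The azomethine imine `COC(=O)[N-:1][N+:7](C)=[CH2:3]` stands on the left-hand side of both the cyanomethyl member and the 4-chlorophenyl member. In it, N1 carries the negative formal charge and a methoxycarbonyl group, N7 carries the positive formal charge and a methyl group, and C3 is a methylene end doubly bonded to N7. Its partner on the left-hand side is a terminal alkyne: `N#CC[C:2]#[CH:5]` in the cyanomethyl member and `Clc1ccc([C:2]#[CH:5])cc1` in the 4-chlorophenyl member. C5 is the alkyne carbon that bears hydrogen. The right-hand side of each reaction is a single molecule: `COC(=O)[N:1]1[N:7](C)[CH2:3][CH:5]=[C:2]1CC#N` for the cyanomethyl member and `COC(=O)[N:1]1[N:7](C)[CH2:3][CH:5]=[C:2]1c1ccc(Cl)cc1` for the 4-chlorophenyl member. That molecule contains a five-membered ring with two adjacent nitrogen atoms. Two bonds are new on the right-hand side: C3-C5 and N1-C2. The C3-N7 double bond drops to a single bond, the C5-C2 triple bond drops to a double bond, and the formal charges on N1 and N7 are gone. The one changed group stands on C2, an atom whose bonds change, on each side of the reaction: on the left-hand side C2 is an alkyne carbon, and on the right-hand side it is a ring carbon. In the cyanomethyl member, a methylene carbon joins the group to C2, and the cyano group stands one carbon away from C2. In the 4-chlorophenyl member, a benzene ring carbon is bonded to C2, and the chlorine stands at the ring position opposite that carbon.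

The four reaction energies are electronic energies, computed at B3LYP-D3(BJ)/def2-SVP; right-hand side less left-hand side, taken between the separate, relaxed molecules of the two sides: that is either member's reaction energy; in the solvent model no structure is relaxed again: reactants and products stand as optimised in the gas phase; which member has the lower, that is the more negative, reaction energy is said only for differences above 1.0 kcal/mol.

The reaction energies in the gas phase are -72.5 kcal/mol (the cyanomethyl member) and -62.2 kcal/mol (the 4-chlorophenyl member); the difference comes to 10.3 kcal/mol, and the lower value belongs to the cyanomethyl member.

The cyanomethyl member's reaction energy in a conductor-like polarizable continuum model of acetonitrile amounts to -64.7 kcal/mol, the 4-chlorophenyl member's to -57.6 kcal/mol: the cyanomethyl member is lower in reaction energy by 7.1 kcal/mol.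

On paper, the 4-chlorophenyl member's reaction forwards and the cyanomethyl member's backwards add up to an exchange, whose energy is the 4-chlorophenyl member's reaction energy less the cyanomethyl member's.

On going from the gas phase to the conductor-like model of acetonitrile the reaction energy of the cyanomethyl member shifts by +7.8 kcal/mol, the one of the 4-chlorophenyl member by +4.6 kcal/mol; the difference between the two changes by 3.2 kcal/mol, from +10.3 kcal/mol to +7.1 kcal/mol.

In this class, where 263 pairs of 257 reactions are counted, by size, reaction energies shift by 5.7 kcal/mol in the median and differences change by 0.6 kcal/mol; eight in ten differences change by no more than 1.3 kcal/mol; a lower member can be named in the gas phase in 197 pairs: in the conductor-like model of acetonitrile the same member is lower in 179, the other in none, and the call is too close in 18; this pair was itself counted for the class.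

On a further pair from this class, the difference in the gas phase is kept as the estimate in the conductor-like model of acetonitrile, with 1.3 kcal/mol either way covering eight cases out of ten; the lower member stays the lower in 179 of 197 pairs that can be ranked; single reaction energies are shifted at least twice as much, 5.7 kcal/mol against 0.6 kcal/mol in the median; the 1.3 kcal/mol reflects how the differences scatter, not how accurate the continuum model is.

The rule, applied to this pair, misses by 3.2 kcal/mol, outside the 1.3 kcal/mol allowed; the cyanomethyl member stays the lower member, in the gas phase and in the conductor-like model of acetonitrile.

How often such an estimate holds was counted on some computed cases of the class; for further cases it may hold less often.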